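`CC(=O)O/[C:8](=[CH:3]\CCC[CH:2]=[CH2:9])[CH:4]=[CH2:7]`

A: C8 carries an acetoxy group and a vinyl group made of C4 and C7, and it is double-bonded to C3. C3 holds a chain of three methylene groups, and that chain ends at C2, which is double-bonded to the terminal carbon C9.

B: And the step as drawn?

A: `CC(=O)O/[C:8](=[CH:3]\CCC[CH:2]=[CH2:9])[CH:4]=[CH2:7]>>CC(=O)O[C:8]1=[CH:4][CH2:7][CH2:9][C@H:2]2CCC[C@H:3]21`

B: What kind of step is that?

A: As drawn, from left to right, this step is an intramolecular Diels-Alder reaction.

B: Which bonds change in the drawing?

A: C3-C2 forms and C7-C9 forms. C3-C8 drops to a single bond, C4-C7 drops to a single bond, and C2-C9 drops to a single bond, while C8-C4 rises to a double bond. The product as drawn has a six-membered ring and a five-membered ring sharing the new C3-C2 bond, and the acetoxy group stays on C8.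

B: Where do the geometries come from?

A: The saddle point and the minima on both sides were optimised at B3LYP-D3(BJ)/def2-SVP, in gas phase. At that saddle point the ring fusion is cis. Every other level here is a single point on those geometries.

B: So how high is the barrier, how much energy does the step release, and how far do those numbers differ from level to level?

A: One convention first: barriers are counted from the reactant at its lowest located minimum; unless something else is named they are given in electronic energy, in the gas phase, at B3LYP-D3(BJ)/def2-SVP. The step has a barrier in electronic energy above the reactant at its lowest located minimum at B3LYP-D3(BJ)/def2-SVP in the gas phase that comes to 23.0 kcal/mol. For the two sides of the step, the calculation finds a reaction energy in electronic energy between the separate, relaxed molecules of the two sides at B3LYP-D3(BJ)/def2-SVP in the gas phase that comes to -34.1 kcal/mol.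

B: What if the basis set stays and the level changes?

A: Then we take PBE0-D3(BJ)/def2-SVP, and on those geometries the step has a barrier in electronic energy above the reactant at its lowest located minimum at PBE0-D3(BJ)/def2-SVP//B3LYP-D3(BJ)/def2-SVP in the gas phase that comes to 20.7 kcal/mol. Set against B3LYP-D3(BJ)/def2-SVP, PBE0-D3(BJ)/def2-SVP//B3LYP-D3(BJ)/def2-SVP lowers the barrier, counted from the reactant at its lowest located minimum, by 2.3 kcal/mol, both in electronic energy in the gas phase. The two sides of the step come out at a reaction energy in electronic energy between the separate, relaxed molecules of the two sides at PBE0-D3(BJ)/def2-SVP//B3LYP-D3(BJ)/def2-SVP in the gas phase that comes to -44.9 kcal/mol.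

B: And M06-2X/6-31G(d), where the basis set changes as well?

A: On those geometries, the calculation yields a barrier in electronic energy above the reactant at its lowest located minimum at M06-2X/6-31G(d)//B3LYP-D3(BJ)/def2-SVP in the gas phase that comes to 25.1 kcal/mol. Set against B3LYP-D3(BJ)/def2-SVP, M06-2X/6-31G(d)//B3LYP-D3(BJ)/def2-SVP raises the barrier, counted from the reactant at its lowest located minimum, by 2.1 kcal/mol, both in electronic energy in the gas phase. For the whole step there is a reaction energy in electronic energy between the separate, relaxed molecules of the two sides at M06-2X/6-31G(d)//B3LYP-D3(BJ)/def2-SVP in the gas phase that comes to -40.2 kcal/mol.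

B: That leaves ωB97X-D/def2-TZVP. What does it give?

A: On the same geometries, the step has a barrier in electronic energy above the reactant at its lowest located minimum at ωB97X-D/def2-TZVP//B3LYP-D3(BJ)/def2-SVP in the gas phase that comes to 29.1 kcal/mol. Set against B3LYP-D3(BJ)/def2-SVP, ωB97X-D/def2-TZVP//B3LYP-D3(BJ)/def2-SVP raises the barrier, counted from the reactant at its lowest located minimum, by 6.1 kcal/mol, both in electronic energy in the gas phase. The two sides of the step stand at a reaction energy in electronic energy between the separate, relaxed molecules of the two sides at ωB97X-D/def2-TZVP//B3LYP-D3(BJ)/def2-SVP in the gas phase that comes to -37.4 kcal/mol.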